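Which groups sit on or next to the reacting atoms in `CO[C:8](=O)[CH-:5][N+:2](C)(C)[CH2:3][C:1](OC(F)(F)F)=[CH2:9]>>CO[C:8](=O)[C@H:5]([CH2:9][C:1](OC(F)(F)F)=[CH2:3])[N:2](C)C`?

As drawn, from left to right, this step is a [2,3]-sigmatropic rearrangement of an allylic sulfonium or ammonium ylide.

In the reactant `[CH2:9]=[C:1]([CH2:3][N+:2](C)(C)[CH-:5][C:8](=O)OC)OC(F)(F)F`, C5 carries the formal negative charge and one hydrogen, and it is joined to N2 and to C8, the carbonyl carbon of a methyl ester group. N2 carries the formal positive charge, two methyl groups and the methylene carbon C3. C3 is joined to C1. C1 bears an oxygen with a trifluoromethyl group on it, and it is double-bonded to C9, a methylene end with two hydrogens and no other substituent.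

Which atoms meet, and which bonds change? The chain runs from C5 through N2, C3 and C1 to C9, and its two end atoms, C5 and C9, are the ones that meet. C9-C5 forms and C3-N2 breaks. Within the three carbons C3, C1 and C9, C1-C3 rises to a double bond and C9-C1 drops to a single bond.

What is new in the product `[CH2:3]=[C:1]([CH2:9][C@@H:5]([C:8](=O)OC)[N:2](C)C)OC(F)(F)F`? The formal charges are gone, and N2 is now a neutral amine nitrogen bearing two methyl groups and C5. C5 is a stereocentre with four different groups: its hydrogen, the ester group, the dimethylamino group and C9. C9 now links C5 to C1, and C3 is the new methylene end of the double bond.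

Geometries from B3LYP-D3(BJ)/def2-SVP; on them electronic energies in the gas phase, barriers from the reactant at its lowest located minimum. Between B3LYP-D3(BJ)/def2-SVP and B3LYP-D3(BJ)/def2-TZVP this step's barrier moves by +0.2 kcal/mol: from 9.6 kcal/mol to 9.8 kcal/mol. Of its class 31 steps are computed alike: for them that move has a median of +1.7 kcal/mol, and eight of ten lie between -0.1 kcal/mol and +2.3 kcal/mol: this step lies inside that span. The allowance, 1.8 kcal/mol, is larger than the class's median move, +1.7 kcal/mol: on a next step of this class computed alike expect the barrier at B3LYP-D3(BJ)/def2-TZVP within 1.8 kcal/mol of the barrier at B3LYP-D3(BJ)/def2-SVP with the median added, as in eight of ten or more of these steps; on a single step the median may bring the sum nearer or take it further off. Left as it stands, this step's 9.6 kcal/mol at B3LYP-D3(BJ)/def2-SVP lies 0.2 kcal/mol from its barrier at B3LYP-D3(BJ)/def2-TZVP; adding the median gives 11.3 kcal/mol and leaves 1.5 kcal/mol: within the allowance; for this one step adding the median widens the miss. This step does not belong to the 31 steps counted.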